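`C=[C:7]([C:5](=O)O)[C:9](=O)[C:3](=C)C`

What does this keto acid do when it splits into two molecules, and which bonds change on the way?

Start with the groups on the drawing. The reactant has a ketone carbonyl at C9, and C9 stands between two alkene carbons, C3 and C7. Each of those two carries a methylene end; C3 also bears a methyl group, and C7 also bears the carboxylic acid group, whose carbon is C5. Here is the reaction as drawn: `C=[C:7]([C:5](=O)O)[C:9](=O)[C:3](=C)C>>C=[C:3](C)[C:5](=O)O.C=[C:7]=[C:9]=O`.

In this step a carbon-carbon bond forms, two carbon-carbon bonds break and a carbon-carbon single bond becomes a double bond; the steps of its class, steps that start from one molecule, taken from two public data sets and computed anew, all share this pattern of bonds between the same elements. Of a structure only the changing bonds, and which of them have an atom in common, decide on membership; 10 non-hydrogen atoms is the largest member's size.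

Now go through the changes one bond at a time. In the reactant, C3 and C5 are the two ends of the chain C3, C9, C7, C5, and at the saddle point these reacting atoms form a ring of four atoms. The bond C5-C7 breaks, which parts the acid carbon from C7. The bond C9-C3 breaks as well, which parts the ketone carbon from C3. The new bond C5-C3 forms between the two ends of the chain, and C9-C7 rises to a double bond. Two molecules result. One is the unsaturated carboxylic acid `C=[C:3](C)[C:5](=O)O`, in which C3 now bears the acid carbon. The other is `C=[C:7]=[C:9]=O`, in which C7 has a double bond on each side, to its methylene carbon and to C9, and C9 has double bonds to C7 and to its oxygen.

Both barriers count from the minimum at the reactant end of the path, at B3LYP-D3(BJ)/def2-SVP in the gas phase, with geometries and harmonic frequencies of that level; in this class one molecule passes through the saddle point. At absolute zero the vibrations still hold energy, the zero-point energy; its change up to the saddle point corrects the electronic barrier. In electronic energy the barrier is 84.3 kcal/mol, with zero-point energy 80.7 kcal/mol: this step's correction comes to -3.6 kcal/mol. -2.8 kcal/mol is the median correction over 406 of the class's steps, and -3.8 kcal/mol to -2.0 kcal/mol holds four in five of them; the step told here lies inside that range. On a further step of the class take 2.8 kcal/mol off the electronic barrier and keep a margin of 1.0 kcal/mol: that held in at least four of five counted steps. The rule's answer for this step is 81.5 kcal/mol, the calculated barrier 80.7 kcal/mol; they part by 0.8 kcal/mol: inside the margin.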